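Bonds to make and break here, by atom label, all read off `CN(C)/[CH:2]=[CH:4]/[CH:8]=[CH:7]\[CH:1]=[CH2:3]>>CN(C)[C@@H:2]1[CH2:3][CH:1]=[CH:7][CH:8]=[CH:4]1`. The step drawn here, read from left to right, is a 6 pi electrocyclic ring closure. Start with C3-C2: this is the one bond that forms, and it joins the two ends of the chain. No bond breaks outright in the drawing. The other five changes are changes of bond order along the chain. C3-C1, C7-C8 and C4-C2 are the three double bonds of the reactant, and each drops to a single bond. C1-C7 and C8-C4 are the single bonds lying between them, and each rises to a double bond.

The reactant is an open chain of six carbons, in the order C3, C1, C7, C8, C4, C2. C3 is a bare methylene end with two hydrogens. C2, the other end, carries one hydrogen and a dimethylamino group, attached through its nitrogen, and that group is the one substituent on the chain. C1, C7, C8 and C4 each carry one hydrogen. Across the middle double bond, C7-C8, the drawing puts C1 and C4 cis. Across C4-C2, it puts the dimethylamino group and C8 trans.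

The product is a six-membered carbon ring, closed by C3-C2, with its two double bonds at C1-C7 and C8-C4. C3 is now a ring methylene. C2 is now a saturated ring carbon bearing the dimethylamino group and one hydrogen, and it is a stereocentre, drawn with one configuration.

Geometries from B3LYP-D3(BJ)/def2-SVP; on them electronic energies in the gas phase, barriers from the reactant at its lowest located minimum. The barrier of this step: 27.4 kcal/mol at B3LYP-D3(BJ)/def2-SVP; 28.8 kcal/mol at ωB97M-V/def2-TZVP; the move, +1.4 kcal/mol. The 171 steps of its class computed alike show +1.8 kcal/mol in the median for that change, eight of ten between +1.0 kcal/mol and +3.1 kcal/mol: this step lies inside that span. For a next step of this class computed alike: add the class's median to the barrier at B3LYP-D3(BJ)/def2-SVP and allow for 1.3 kcal/mol: so near the sum came to the barrier at ωB97M-V/def2-TZVP in eight of ten or more of these steps. Held against this step: the sum, 29.2 kcal/mol, lies 0.4 kcal/mol from the barrier at ωB97M-V/def2-TZVP, 28.8 kcal/mol: inside the allowance.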